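`CC(C)[C:2]#[N+:6][O-:5].C/[CH:8]=[CH:4]/C>>CC(C)[C:2]1=[N:6][O:5][C@H:4](C)[C@H:8]1C`

`CC(C)[C:2]#[N+:6][O-:5].C/[CH:4]=[CH:8]/C(F)(F)F>>CC(C)[C:2]1=[N:6][O:5][C@H:4](C)[C@H:8]1C(F)(F)F`

Read from left to right, both reactions drawn here are of one class: each is a 1,3-dipolar cycloaddition of a nitrile oxide to an alkene.

The methyl member and the trifluoromethyl member share one partner, the nitrile oxide `CC(C)[C:2]#[N+:6][O-:5]`. It has an isopropyl group on C2, a triple bond C2-N6 and O5 attached to N6, with a positive formal charge on N6 and a negative one on O5. The other partner in each member is an open-chain alkene with a double bond C8-C4. C4 carries a methyl group in both, and each of the two alkene carbons keeps one hydrogen, with the two substituents trans as drawn. In both reactions two bonds form, C2-C8 and O5-C4, and no bond breaks. C8-C4 drops to a single bond, and C2-N6 drops to a double bond. The one group that is changed stands on C8: a methyl group in the methyl member, a trifluoromethyl group in the trifluoromethyl member. It sits directly on an atom of the new bond C2-C8. Each product is a ring of five atoms, in the order C2, N6, O5, C4, C8. Neither N6 nor O5 carries a formal charge there, and C4 and C8 are stereocentres.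

No lower barrier is named where the two lie within 1.0 kcal/mol; either member's barrier starts from the separated molecules; the energies in both media rest on the geometries optimised in the gas phase; every barrier below is an electronic energy at B3LYP-D3(BJ)/def2-SVP.

In the gas phase the barrier is 10.0 kcal/mol for the methyl member and 6.1 kcal/mol for the trifluoromethyl member; the trifluoromethyl member's is the lower by 3.9 kcal/mol.

For the methyl member the barrier in a conductor-like polarizable continuum model of toluene is 10.7 kcal/mol, for the trifluoromethyl member it is 7.6 kcal/mol; the trifluoromethyl member's is the lower by 3.1 kcal/mol.

From the gas phase to the conductor-like model of toluene the methyl member's barrier moves by +0.7 kcal/mol and the trifluoromethyl member's by +1.5 kcal/mol; taken as the trifluoromethyl member's barrier less the methyl member's, the gap is -3.9 kcal/mol in the gas phase and -3.1 kcal/mol in the conductor-like model of toluene, a move of 0.8 kcal/mol.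

Among 781 counted pairs that 884 reactions of the class form, the sizes of the moves have these medians: 0.9 kcal/mol for a barrier, 0.2 kcal/mol for a gap; for eight of ten gaps the move is 0.4 kcal/mol or less; of the 445 pairs whose gap is called in the gas phase, the order in the conductor-like model of toluene is the same in 420, the reverse in none and too close to call in 25; the count takes in this pair too.

With a further pair of the class in view, the gap in the conductor-like model of toluene is usually found within 0.4 kcal/mol of the gap in the gas phase; a barrier by itself moves by 0.9 kcal/mol in the median, at least twice as far as a gap (0.2 kcal/mol); none of these numbers says how accurate the continuum model is.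

This pair's own move of the gap, 0.8 kcal/mol, lies beyond the 0.4 kcal/mol that covers eight cases of ten; the pair's order holds: the trifluoromethyl member has the lower barrier in the gas phase and in the conductor-like model of toluene.

How often such an estimate holds was counted on some computed cases of the class; for further cases it may hold less often.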